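`COCc1cccc([C:5]#[N+:7][S-:2])c1.C[CH:1]=[CH2:3]>>COCc1cccc([C:5]2=[N:7][S:2][C@H:1](C)[CH2:3]2)c1`

`CCOc1cccc([C:5]#[N+:7][S-:2])c1.C[CH:1]=[CH2:3]>>CCOc1cccc([C:5]2=[N:7][S:2][C@H:1](C)[CH2:3]2)c1`

Read from left to right, both reactions drawn here are of one class: each is a 1,3-dipolar cycloaddition of a nitrile sulfide to an alkene.

The single change between the two structures lies in one substituent of the benzene ring: the methoxymethyl member carries a methoxymethyl group there, joined to the ring through its methylene carbon, and the ethoxy member carries an ethoxy group, joined to the ring through its oxygen. In each reaction one molecule is an aryl nitrile sulfide, a chain of C5, N7 and S2 attached to the ring through C5, with a triple bond between C5 and N7, a positive formal charge on N7 and a negative formal charge on S2. The other molecule is propene, in which C1 bears the methyl group and C3 is the methylene end. The bond changes are the same in both reactions. C5-C3 forms and S2-C1 forms, which makes two new bonds. C5-N7 drops to a double bond, and C3-C1 drops to a single bond. No bond breaks outright, and the nitrogen-sulfur bond stays in place. The changed group stands on no reacting atom and on no neighbour of one: its ring carbon is meta to the ring carbon that bears C5. Each product holds a five-membered ring and carries no formal charges. The ring atoms run C5, N7, S2, C1, C3, with the aryl group on C5, the methyl group on the drawn stereocentre C1, and C3 as a ring methylene.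

Both kinds of energy are computed on one set of geometries, optimised at B3LYP-D3(BJ)/def2-SVP, with the harmonic frequencies from there; which barrier is the lower is said only for gaps over 1.0 kcal/mol; every barrier below is computed at B3LYP-D3(BJ)/def2-SVP in the gas phase; a barrier means, for both members, the height above the separated molecules; 298.15 K and 1 atm, ideal gas, are the conditions of the free energies; at the saddle point the two molecules move as one: of two molecules' translation and rotation only one molecule's is left, and the free energy counts that loss where the electronic energy does not. In electronic energy the barrier is 5.0 kcal/mol for the methoxymethyl member and 5.9 kcal/mol for the ethoxy member; with 0.9 kcal/mol between the two, the barriers are too close to call. The methoxymethyl member comes to a barrier of 18.0 kcal/mol in free energy, the ethoxy member to one of 19.2 kcal/mol: the two lie 1.2 kcal/mol apart, and the methoxymethyl member has the lower barrier. The barriers move by +13.0 kcal/mol for the methoxymethyl member and by +13.3 kcal/mol for the ethoxy member between electronic energy and free energy; taken as the ethoxy member's barrier less the methoxymethyl member's, the gap is +0.9 kcal/mol in electronic energy and +1.2 kcal/mol in free energy, a move of 0.3 kcal/mol. With 522 pairs of 364 reactions of this class counted, the same change of the kind of energy moves a barrier by 13.0 kcal/mol in the median and a pair's gap by 0.5 kcal/mol, sizes without sign; eight of ten gaps move by 1.0 kcal/mol or less; where the gap is called in electronic energy, in 284 pairs, the order holds in free energy in 229, turns in 1 and is too close to call in 54; this pair is one of those counted. Where a further pair of the class comes in, the gap in free energy is usually found within 1.0 kcal/mol of the gap in electronic energy; the barriers themselves move at least twice as far: 13.0 kcal/mol in the median against 0.5 kcal/mol; how true the harmonic treatment is lies outside these numbers. The gap of this pair moves by 0.3 kcal/mol, which lies within the 1.0 kcal/mol that covers eight cases of ten; the order of the two is too close to call in electronic energy and called in free energy, with the methoxymethyl member the lower.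

How often such an estimate holds was counted on some computed cases of the class; for further cases it may hold less often.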